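In `O=[N+]([O-])/[CH:6]=[CH:8]/[CH:4]=[CH2:3].N#C[C:7]#[CH:1]>>N#C[C:7]1=[CH:1][C@H:6]([N+](=O)[O-])[CH:8]=[CH:4][CH2:3]1`, a nitro group sits on C6, at one end of the chain C6, C8, C4, C3, and the other end, C3, is a bare methylene. The cyano group sits on C7 of the triple bond, and its neighbour C1 carries only a hydrogen. C3-C7 and C6-C1 are the two bonds that form, closing a ring of six atoms. C4-C8 rises to a double bond. C3-C4 and C8-C6 drop to single bonds, and C7-C1 drops from a triple to a double bond. The step drawn here, read from left to right, is a Diels-Alder reaction with an alkyne as the dienophile.

How hard should this step be? The forecaster reasoned that the cyano group on C7 would make the alkyne reactive. It argued that the nitro group on C6 would draw electrons from the diene and push the barrier back up. The forecaster concluded that the second effect would only partly undo the first.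

And how much energy should the step release? The forecaster reasoned that two pi bonds becoming two sigma bonds should make the step strongly downhill. It expected the nitro group to lose its conjugation with the diene at some cost. It expected the cyano group to keep its conjugation with the new ring double bond. The forecaster concluded that the reaction energy would be somewhat less negative than in the parent reaction.

What, then, is the barrier? The setting, unless another is named: electronic energy, ωB97M-V/def2-TZVP//B3LYP-D3(BJ)/def2-SVP, the gas phase, with a barrier measured from the separated molecules. The calculation gives a 20.4 kcal/mol barrier at ωB97M-V/def2-TZVP//B3LYP-D3(BJ)/def2-SVP in the gas phase, in electronic energy, above the separated molecules. For the height of the climb, the blind forecast of 26.0 kcal/mol for the barrier in electronic energy above the separated molecules at ωB97M-V/def2-TZVP//B3LYP-D3(BJ)/def2-SVP in the gas phase came out 5.6 kcal/mol too high.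

From where is the climb counted? Two partners can also start from the complex that they form. That zero gives a 21.5 kcal/mol barrier at ωB97M-V/def2-TZVP//B3LYP-D3(BJ)/def2-SVP in the gas phase, in electronic energy, above the complex of the two partners. The gap between the two zeros has a figure of its own. Counted from the complex of the two partners the barrier in electronic energy at B3LYP-D3(BJ)/def2-SVP in the gas phase is 3.1 kcal/mol higher than counted from the separated molecules. The depth of the complex is no sharp number here: in a double-zeta basis close partners borrow each other's basis functions, and that lowers both the complex and the transition state by a few kcal/mol against the separated molecules.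

Does the method move the number? One set of structures, the saddle point and the minima on both sides as optimised at B3LYP-D3(BJ)/def2-SVP, gives a barrier in electronic energy above the separated molecules in the gas phase of 15.0 kcal/mol at B3LYP-D3(BJ)/def2-SVP, 21.9 kcal/mol at B3LYP/6-31G(d), 14.1 kcal/mol at B3LYP-D3(BJ)/6-31G(d), 13.1 kcal/mol at PBE0-D3(BJ)/def2-SVP and 20.4 kcal/mol at ωB97M-V/def2-TZVP. Measured against the level of the geometries, from B3LYP-D3(BJ)/def2-SVP to B3LYP/6-31G(d)//B3LYP-D3(BJ)/def2-SVP the barrier, counted from the separated molecules, rises by 6.9 kcal/mol; both barriers are in electronic energy in the gas phase. Likewise, from B3LYP-D3(BJ)/def2-SVP to B3LYP-D3(BJ)/6-31G(d)//B3LYP-D3(BJ)/def2-SVP the barrier, counted from the separated molecules, moves by 0.9 kcal/mol: the two values count as about the same; both barriers are in electronic energy in the gas phase. The third comparison runs the same way: from B3LYP-D3(BJ)/def2-SVP to PBE0-D3(BJ)/def2-SVP//B3LYP-D3(BJ)/def2-SVP the barrier, counted from the separated molecules, falls by 1.9 kcal/mol; both barriers are in electronic energy in the gas phase.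

Where does the step lead? The ring lies at a -65.5 kcal/mol reaction energy at ωB97M-V/def2-TZVP//B3LYP-D3(BJ)/def2-SVP in the gas phase, in electronic energy, between the separate, relaxed molecules of the two sides. The blind forecast of -46.0 kcal/mol for the reaction energy in electronic energy between the separate, relaxed molecules of the two sides at ωB97M-V/def2-TZVP//B3LYP-D3(BJ)/def2-SVP in the gas phase came out 19.5 kcal/mol too high. The path spans a -64.2 kcal/mol reaction energy at ωB97M-V/def2-TZVP//B3LYP-D3(BJ)/def2-SVP in the gas phase, in electronic energy, between the minima at the two ends of the path. The geometries' own method gives a -61.7 kcal/mol reaction energy at B3LYP-D3(BJ)/def2-SVP in the gas phase, in electronic energy, between the minima at the two ends of the path.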